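`C/[N:8]=[C:7](\C)[O:9][c:4]1cccc(C2CC2)c1`

Seen from the structures alone, the first thought goes to C4 in `C/[N:8]=[C:7](\C)[O:9][c:4]1cccc(C2CC2)c1>>C[N:8]([C:7](C)=[O:9])[c:4]1cccc(C2CC2)c1`: one ring carbon is bonded to O9 on the left of the arrow and to N8 on the right. As drawn, from left to right, this step is a Chapman rearrangement. On the left, O9 and N8 are both bonded to C7, a methyl group stands on N8, and the ring bears a cyclopropyl group meta to C4.

The forecaster reasoned that the transition state must be a tight cycle of C7, N8, C4 and O9. It pictured C4 as close to tetracoordinate there, with the ring disturbed at that position. The forecaster argued that the tight geometry and the disturbed ring should push the barrier up. It judged that the cyclopropyl group should neither help nor hurt, because that group would be too remote from C4. The forecaster assumed that the methyl group on N8 would add next to nothing to the cost. Both partial bonds to C4 should be long and close to each other in length, because the tight geometry would force them to be. The forecaster reasoned that C4-N8 would be slightly longer than C4-O9 on account of the larger nitrogen. Bond making and bond breaking should run nearly in step, so the transition state should be central.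

The geometry of the saddle point comes first. The optimised structure has a C4-N8 distance of 1.83 Å at the transition state, and the forecast of 1.97 Å for C4-N8 was 0.14 Å too long, which counts as a hit. The path ends with a C4-N8 distance of 1.43 Å at the product end of the path. On the oxygen side, the path opens with a C4-O9 distance of 1.38 Å at the reactant end of the path and arrives at a C4-O9 distance of 1.71 Å at the transition state. The forecast of 1.92 Å for C4-O9 was 0.21 Å too long.

Energies are the next question, and the level is ωB97M-V/def2-TZVP//B3LYP-D3(BJ)/def2-SVP in the gas phase and the energies are given in electronic energy, unless something else is named; a barrier is counted from the reactant at its lowest located minimum. Keeping the structures of the saddle point and of the minima on both sides as B3LYP-D3(BJ)/def2-SVP gave them, the barrier in electronic energy above the reactant at its lowest located minimum in the gas phase is 41.2 kcal/mol at B3LYP-D3(BJ)/def2-SVP, 40.8 kcal/mol at B3LYP/6-31G(d), 43.4 kcal/mol at M06-2X/def2-TZVP, 41.6 kcal/mol at ωB97X-D/def2-SVP and 40.3 kcal/mol at ωB97M-V/def2-TZVP. The blind forecast of 37.0 kcal/mol for the barrier in electronic energy above the reactant at its lowest located minimum at ωB97M-V/def2-TZVP//B3LYP-D3(BJ)/def2-SVP in the gas phase was 3.3 kcal/mol too low. The step as drawn comes with a -21.2 kcal/mol reaction energy in electronic energy between the separate, relaxed molecules of the two sides at ωB97M-V/def2-TZVP//B3LYP-D3(BJ)/def2-SVP in the gas phase. Going from the gas phase to the SMD (solvation model based on density) continuum model of toluene at B3LYP-D3(BJ)/def2-SVP, in electronic energy, lowers the barrier, counted from the reactant at its lowest located minimum, by 2.0 kcal/mol. Going from the gas phase to the SMD (solvation model based on density) continuum model of acetonitrile at B3LYP-D3(BJ)/def2-SVP, in electronic energy, lowers the barrier, counted from the reactant at its lowest located minimum, by 3.8 kcal/mol.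

The electronic structure of the saddle point remains to be read, and the charges are IAO charges and the bond orders are of Wiberg's kind, in the IAO basis, at B3LYP-D3(BJ)/def2-SVP. The two partial bonds to the ring carbon appear with a C4-N8 bond order of 0.51 at the transition state and a C4-O9 bond order of 0.57. The two bonds to C7 appear with an O9-C7 bond order of 1.27 and a C7-N8 bond order of 1.56. The nitrogen atom is found as N8 with a charge of -0.33 e at the reactant end of the path and as N8 with a charge of -0.23 e at the transition state. The oxygen atom is found as O9 with a charge of -0.33 e at the reactant end of the path and as O9 with a charge of -0.40 e at the transition state. Along the path the bonds change in one stage. C4-N8 has covered 49% of the way to its product bond order at the transition state, and C4-O9 has covered 42% of the way to its product bond order. On average the two forming and breaking bonds stand at 46% of their change in bond order, and the calculation assigns a synchronicity of 0.92 at the transition state. The blind forecast that the transition state would be central holds: the transition state is central.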